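For the step `C#C[NH:9][O:3][CH3:1]>>C#C[N@H+:9]([O-:3])[CH3:1]`, what barrier does the calculation give by each of two methods, and what carries over to a next step of its class?

The steps of one class all share one pattern of changing bonds between the same elements; in this step a carbon-nitrogen bond forms and a carbon-oxygen bond breaks; the members are steps that start from one molecule, taken from two public data sets and computed anew.

In the steps of one class the same bonds change and the same ones share an atom; the members have at most 10 non-hydrogen atoms.

C1-N9 forms. C1-O3 breaks. Both bonds end at C1, the carbon of the methyl group. The reactant is a hydroxylamine derivative, an open chain with no ring and no formal charge. In it C1 carries three hydrogens and is bonded to O3. O3 has two neighbours, C1 and N9, and N9 has three: O3, one hydrogen and the ethynyl group, whose carbon-carbon triple bond ends in a carbon bearing one hydrogen. One molecule goes in and one comes out, with the same atoms, so the step is an isomerisation: the methyl group passes from O3 to the adjacent atom N9. The product is an amine oxide. The new bond gives N9 four different substituents and a formal positive charge, and N9 is drawn as a stereocentre with one defined configuration. O3 now has N9 as its one neighbour and bears a formal negative charge.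

On geometries from B3LYP-D3(BJ)/def2-SVP throughout: electronic energies in the gas phase, with barriers from the minimum at the reactant end of the path.

From M06-2X/def2-TZVP to ωB97M-V/def2-TZVP this step's barrier goes from 81.4 kcal/mol to 79.4 kcal/mol: by -2.0 kcal/mol.

Its class, 120 steps computed alike, has a median of -2.3 kcal/mol for that change, with eight of ten from -3.1 kcal/mol to -0.2 kcal/mol: this step lies inside that span.

What carries over to a next step computed alike is the barrier at M06-2X/def2-TZVP plus the class's median, with an allowance of 2.1 kcal/mol, as an estimate of the barrier at ωB97M-V/def2-TZVP: it held in eight of ten or more of these steps.

If nothing is added, this step's barrier at M06-2X/def2-TZVP is 2.0 kcal/mol off the one at ωB97M-V/def2-TZVP; once the median is added the distance is 0.3 kcal/mol (the sum: 79.1 kcal/mol): within the allowance.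

This step is one of the 120 steps counted.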